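Groups on and next to the reacting atoms, read off the drawing: `C[C:10]1=[CH:3][CH2:11][CH:2]=[C:1](C(=O)C(F)(F)F)[CH2:8]1>>C[c:10]1[cH:3][cH:11][cH:2][c:1](C(=O)C(F)(F)F)[cH:8]1.[H][H]`. The step drawn here, read from left to right, is a loss of dihydrogen from a cyclohexa-1,4-diene to an arene. The reactant's ring has six carbons, and two of them hold its substituents. C10 bears a methyl group. C1 bears a trifluoroacetyl group: a ketone carbonyl whose carbon is joined to C1 on one side and to a trifluoromethyl group on the other. C8 is a ring methylene between C10 and C1, so both substituted ring carbons are its direct neighbours. C11 is the second ring methylene, and its neighbours are C3 and C2, each a ring carbon with one hydrogen and no substituent. The two ring double bonds are C3-C10 and C1-C2, and each has a methylene on both sides. Between C11 and C8 the ring runs two ways, through C3 and C10 or through C2 and C1. Each methylene carries two hydrogens, and the one that leaves is named here after its carbon: H11 on C11, H8 on C8. The carbonyl and the trifluoromethyl group are drawn the same on both sides of the reaction.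

Two bonds break: H11-C11 and C8-H8. One bond forms: H11-H8, the new bond of dihydrogen, `[H][H]`, which leaves as the second product. C11-C3, C11-C2, C10-C8 and C8-C1, single bonds in the diene, each gain double-bond character. C3-C10 and C1-C2 are drawn double in the diene and as arene ring bonds in the product. What is new in `C[c:10]1[cH:3][cH:11][cH:2][c:1](C(=O)C(F)(F)F)[cH:8]1` is the benzene ring, in which C11 and C8 each bear one hydrogen.

Counted from the reactant at its lowest located minimum; in this class one molecule passes through the saddle point; all at B3LYP-D3(BJ)/def2-SVP, geometries and harmonic frequencies too, as an ideal gas at 298.15 K and 1 atm. From electronic to Gibbs free energy a barrier adds three changes: zero-point energy, thermal enthalpy, and entropy times minus the temperature. This reaction's barrier: 46.5 kcal/mol in electronic energy, 42.5 kcal/mol in free energy; the correction is -4.0 kcal/mol. In the 74 reactions counted for this class the median correction is -4.0 kcal/mol, four in five from -4.3 kcal/mol to -3.5 kcal/mol; here it lies inside that range. What to try on a further reaction of the class: take off 4.0 kcal/mol, allow a margin of 0.5 kcal/mol; at least four cases in five stayed inside that. For this reaction the median correction gives 42.5 kcal/mol, the computed barrier 42.5 kcal/mol: a gap of 0.0 kcal/mol, inside the margin.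

How often such an estimate holds was counted on some computed cases of the class; for further cases it may hold less often.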